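The question is which bonds change in the step `C[C:5](=O)[CH:7](NN)[NH2:1]>>C[CH:5]=O.[H]/[N:1]=[CH:7]\NN`, and how its barrier reads in two kinds of calculation and among the steps of its class. C5-H1 has to form, H1-N1 and C5-C7 have to break, and C7-N1 rises to a double bond. Steps of two public data sets, computed anew, with the same pattern of forming, breaking and order-changing bonds between the same elements make up its class.

The reactant `C[C:5](=O)[CH:7]([NH2:1])NN` is a single molecule, a methyl ketone with a substituted carbon next to its carbonyl group. C5 is the carbonyl carbon: it bears the methyl group, the doubly bound oxygen and C7. C7 is a saturated carbon with four substituents: C5, one hydrogen, the amino nitrogen N1 and the hydrazino group, joined through its inner nitrogen. C7 thus carries two nitrogens, each by a single bond. N1 bears two hydrogens, and H1 is one of them. The transferred hydrogen starts on the amino group and ends on the carbonyl carbon, the same carbon that gives up C7. The methyl group, the carbonyl oxygen, the hydrogen on C7 and the hydrazino group are spectators as drawn: none of their bonds stands among the changes. One molecule gives two. One product is acetaldehyde, `C[CH:5]=O`, in which C5 now bears the former H1 in the place of C7. The other is the imine `[H]/[N:1]=[CH:7]\NN`, with its new double bond between C7 and N1; C7 keeps its hydrazino group and its hydrogen, and N1 keeps one hydrogen. At the saddle point C5, C7, N1 and H1 form a ring of four atoms.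

Both barriers are electronic energies in the gas phase, counted from the minimum at the reactant end of the path, on geometries from B3LYP-D3(BJ)/def2-SVP. This step's barrier reads 91.1 kcal/mol at M06-2X/def2-TZVP and 91.4 kcal/mol at ωB97M-V/def2-TZVP, a move by +0.3 kcal/mol. Its class, 175 steps computed alike, has a median of -0.5 kcal/mol for that change, with eight of ten from -2.0 kcal/mol to +0.7 kcal/mol: this step lies inside that span. The class's median move, -0.5 kcal/mol, is small: what counts on a next step of this class computed alike is the allowance: the barrier at M06-2X/def2-TZVP with the median added came within 1.5 kcal/mol of the barrier at ωB97M-V/def2-TZVP in eight of ten or more of these steps. On this step itself 91.1 kcal/mol with the median added gives 90.6 kcal/mol, 0.8 kcal/mol from the 91.4 kcal/mol at ωB97M-V/def2-TZVP: within that allowance; with nothing added the two barriers lie 0.3 kcal/mol apart; this step is itself among the 175 steps counted.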